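On the left of `CO[B:1](OC)[C@@H:7]1[CH:9]=[CH:2][C:6](C#N)=[CH:8]1>>CO[B:1](OC)[C@H:9]1[CH:7]=[CH:8][C:6](C#N)=[CH:2]1`, boron B1 carries two methoxy groups and sits on C7, a saturated ring carbon that also bears one hydrogen. One neighbour of C7 is C8, a ring carbon with one hydrogen, double-bonded to C6, and C6 carries the cyano group. The other neighbour is C9, also with one hydrogen, double-bonded to C2, which bears one hydrogen too. The ring holds five carbons.

The step drawn here, read from left to right, is a [1,5]-sigmatropic shift of a boryl group around a cyclopentadiene ring. The two sides of this step are mirror images of one molecule, which a drawing without stereo marks does not show: the step is degenerate.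

Boron's link to the ring passes from one carbon to its neighbour: the B1-C7 bond breaks and the B1-C9 bond forms. The double bonds of the ring change places with it. C9-C2 drops to a single bond and C6-C8 drops to a single bond, while C7-C8 rises to a double bond and C2-C6 rises to a double bond. In the product, C9 is the new saturated ring carbon, bearing boron and its hydrogen, and C7 keeps only its hydrogen.

The geometries come from B3LYP-D3(BJ)/def2-SVP; the barriers, electronic energies in the gas phase, count from the reactant at its lowest located minimum. This step's barrier reads 13.4 kcal/mol at B3LYP-D3(BJ)/def2-SVP and 14.9 kcal/mol at B3LYP-D3(BJ)/def2-TZVP, a move by +1.5 kcal/mol. In its class the 92 steps computed alike have a median move of +0.8 kcal/mol; eight of ten are found in the span from +0.3 kcal/mol to +1.5 kcal/mol: this step lies at the upper edge of that span. For a next step computed alike expect the barrier at B3LYP-D3(BJ)/def2-TZVP within 0.7 kcal/mol of its barrier at B3LYP-D3(BJ)/def2-SVP plus the class's median: the sum lay that near in eight of ten or more of the steps counted. The bare distance between this step's two barriers is 1.5 kcal/mol; adding the median gives 14.2 kcal/mol and leaves 0.7 kcal/mol: within the allowance. This step is itself among the 92 steps counted.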